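`C[C:5]#[N+:2][CH2-:3].O=C1OC[CH:7]=[CH:4]1`

I have two bonds to make, C5-C4 and C3-C7, in `C[C:5]#[N+:2][CH2-:3].O=C1OC[CH:7]=[CH:4]1>>C[C:5]1=[N:2][CH2:3][C@@H:7]2COC(=O)[C@H:4]12`. I count no bond that breaks. C4-C7 drops to a single bond, and C5-N2 drops to a double bond. As drawn, from left to right, this step is a 1,3-dipolar cycloaddition of a nitrile ylide to an alkene.

I take the left partner. It is an open chain. C5 carries a methyl group and a triple bond to N2. N2 bears the positive charge. C3 is a methylene end and bears the negative charge.

Now the right partner. Its ring has five atoms, and an ester group is built into that ring. C4 stands next to the carbonyl carbon. C7 stands next to the ring methylene group. C4 and C7 each hold one hydrogen, and they keep it.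

I join the atoms. C5 goes to C4. C3 goes to C7. So a new ring closes through C5, N2, C3, C7 and C4. C4 and C7 now belong to both rings. The formal charges on N2 and C3 are gone in the product. The methyl group stays on C5. C3 keeps its two hydrogens. The carbonyl group stays as drawn.

That settles what the drawings can tell me. The rest needs numbers. I fix my terms now. Here the level is B3LYP-D3(BJ)/def2-SVP in the gas phase, energies are told in electronic energy and a barrier is measured from the complex of the two partners, save where something else is named. Bond orders are Wiberg bond orders in the IAO basis.

I look at two pairs of atoms, C5 with C4 and C3 with C7. In the calculation, 25% of the way along the stretch of the path in which the bonds change, the electronic energy at B3LYP-D3(BJ)/def2-SVP in the gas phase lies 3.5 kcal/mol above the complex of the two partners; C5-C4 measures 2.59 Å (bond order 0.09), C3-C7 measures 2.76 Å (0.13).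

Where does the transition state lie? The transition state comes at 40% of the stretch of the path in which the bonds change. By the bond orders, is it early or late? Early or late is judged here by the bond orders: on average the two forming bonds have come 21% of their way at the transition state (early under 40%, late over 60%), which makes it early; the place on the way, in per cent of the stretch, is a second measure. How high is the barrier at that point? The calculation finds a 4.4 kcal/mol barrier in electronic energy above the complex of the two partners at B3LYP-D3(BJ)/def2-SVP in the gas phase. Beside it stands a 5.7 kcal/mol barrier in electronic energy above the complex of the two partners at ωB97M-V/def2-TZVP//B3LYP-D3(BJ)/def2-SVP in the gas phase. The path runs in one stage.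

I go on to the same two pairs, C5 with C4 and C3 with C7. Then, 97% of the way along the stretch of the path in which the bonds change, the electronic energy at B3LYP-D3(BJ)/def2-SVP in the gas phase lies 50.9 kcal/mol below the complex of the two partners; C5-C4 measures 1.73 Å (bond order 0.86), C3-C7 measures 1.64 Å (0.95). The point at 97% of that stretch is not the path's end: its energy stands 12.0 kcal/mol above the minimum at the product end of the path. The calculation gives a reaction energy of -62.9 kcal/mol in electronic energy between the minima at the two ends of the path at B3LYP-D3(BJ)/def2-SVP in the gas phase. On the same geometries the more reliable ωB97M-V/def2-TZVP gives this step a reaction energy of -71.2 kcal/mol.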